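A: How far does the barrier of this step differ from one level of theory to another?

B: Begin with the molecules and leave the numbers aside for now. In `Cl[C:3]([CH:1]=[CH2:8])=[CH2:5]`, C3 carries the chlorine and is doubly bonded to the methylene end C5. Its other neighbour, C1, is doubly bonded to the methylene end C8. In `COC(=O)C[CH:6]=[O:7]`, the carbonyl carbon C6 is doubly bonded to O7 and carries one hydrogen and a methylene joined to the ester group. The step as drawn is `Cl[C:3]([CH:1]=[CH2:8])=[CH2:5].COC(=O)C[CH:6]=[O:7]>>COC(=O)C[C@H:6]1[CH2:8][CH:1]=[C:3](Cl)[CH2:5][O:7]1`.

As drawn, from left to right, this step is a hetero-Diels-Alder reaction of a diene with a heterodienophile.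

Now read the bonds off the drawing. C8-C6 and C5-O7 are the two new bonds. C1-C3 rises to a double bond, while C8-C1, C3-C5 and C6-O7 each drops to a single bond. The product has a ring of six atoms: O7, C6, C8, C1, C3 and C5. The chlorine stays on C3, and the ester side chain stays on C6. At the saddle point, the reacting atoms form a ring of six atoms, and the transition state is exo.

The saddle point and the minima on both sides were optimised at B3LYP-D3(BJ)/def2-SVP. The energies at B3LYP-D3(BJ)/6-31G(d) and M06-2X/6-31G(d) are single points on those structures. Two questions are open. What does each of those levels do to the barrier, and how high is the barrier at each one?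

Unless something else is named, an energy here is an electronic energy at B3LYP-D3(BJ)/def2-SVP in the gas phase and a barrier is counted from the separated molecules. Changing the basis set alone comes first: set against B3LYP-D3(BJ)/def2-SVP, B3LYP-D3(BJ)/6-31G(d)//B3LYP-D3(BJ)/def2-SVP lowers the barrier, counted from the separated molecules, by 1.2 kcal/mol; both barriers are in electronic energy in the gas phase. Changing the basis set and the density functional is the next case: set against B3LYP-D3(BJ)/def2-SVP, M06-2X/6-31G(d)//B3LYP-D3(BJ)/def2-SVP raises the barrier, counted from the separated molecules, by 2.2 kcal/mol; both barriers are in electronic energy in the gas phase.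

And the barriers themselves? For this saddle point, one set of structures, the saddle point and the minima on both sides as optimised at B3LYP-D3(BJ)/def2-SVP, gives a barrier in electronic energy above the separated molecules in the gas phase of 18.4 kcal/mol at B3LYP-D3(BJ)/def2-SVP, 17.2 kcal/mol at B3LYP-D3(BJ)/6-31G(d) and 20.6 kcal/mol at M06-2X/6-31G(d).

The far end of the path has its own numbers, taken in the same order of levels. The calculation gives a reaction energy of -29.8 kcal/mol at B3LYP-D3(BJ)/def2-SVP in the gas phase, in electronic energy, between the separate, relaxed molecules of the two sides. Beside it stands a reaction energy of -30.3 kcal/mol at B3LYP-D3(BJ)/6-31G(d)//B3LYP-D3(BJ)/def2-SVP in the gas phase, in electronic energy, between the separate, relaxed molecules of the two sides. The third entry is a reaction energy of -36.8 kcal/mol at M06-2X/6-31G(d)//B3LYP-D3(BJ)/def2-SVP in the gas phase, in electronic energy, between the separate, relaxed molecules of the two sides.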